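On the ketene `C[CH:7]=[C:6]=O`, a methyl group sits on C7, and C7 is doubly bonded to C6, the central carbon, which also carries a doubly bonded oxygen. In the aldehyde `[O:4]=[CH:5]C(F)(F)F`, a trifluoromethyl group sits on C5, the carbon of the carbonyl group that holds O4. The drawn product `C[C@H:7]1[C:6](=O)[O:4][C@H:5]1C(F)(F)F` contains a four-membered ring, and the oxygen on C6 stays outside that ring as a carbonyl oxygen. The ring runs from C7 to C6, on to O4, on to C5 and back to C7, with the methyl group still on C7 and the trifluoromethyl group still on C5. Two bonds form, C7-C5 and C6-O4. C7-C6 drops to a single bond, and C5-O4 drops to a single bond.

From these structures the forecaster reasoned that C6 was the most electrophilic site in the system. The forecaster thought that the trifluoromethyl group would reduce the donor ability of O4. It reasoned that the oxygen lone pair should engage C6 first, because that contact would need little distortion of either partner. C6-O4 was expected to change before C7-C5 along the path. The path should then run in two stages, with oxygen attack on C6 and the carbon-carbon closure only after the saddle. The forecaster judged that the transition state would be central, with one bond advanced and the other still long. The forecaster reasoned that a four-membered ring and the lost conjugation of the ketene would have to be paid for before the strong new bonds were in place.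

The calculation supplies the path itself, and its terms come first. The level is B3LYP-D3(BJ)/def2-SVP in the gas phase and the energies are given in electronic energy, unless something else is named; a barrier is counted from the complex of the two partners. The bond orders are of Wiberg's kind, in the IAO basis.

Where does the transition state lie? The transition state lies at 42% of the stretch of the path in which the bonds change. At that point the atoms to inspect are the two pairs that end up bonded in the ring: at 42% of the stretch of the path in which the bonds change the electronic energy at B3LYP-D3(BJ)/def2-SVP in the gas phase is 20.5 kcal/mol above the complex of the two partners, with C7-C5 at 1.99 Å (bond order 0.44), C6-O4 at 2.17 Å (0.20). At the transition state, C7-C5 is further along than C6-O4.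

How high is the saddle above the complex? The calculation places the climb at a barrier of 20.5 kcal/mol in electronic energy above the complex of the two partners at B3LYP-D3(BJ)/def2-SVP in the gas phase. Beside it stands a barrier of 20.5 kcal/mol in electronic energy above the complex of the two partners at ωB97M-V/def2-TZVP//B3LYP-D3(BJ)/def2-SVP in the gas phase. For the height of the climb, the blind forecast of 25.0 kcal/mol for the barrier in electronic energy above the complex of the two partners at B3LYP-D3(BJ)/def2-SVP in the gas phase came out 4.5 kcal/mol too high. The blind forecast that the transition state would be central does not hold: judged by how far the bond changes have come, the transition state is early.

Do the two ring bonds change together or one after the other? Each ring bond can be followed on its own along the stretch beyond the saddle. For the carbon-carbon bond, C7-C5 reaches half of its change at 45% of the stretch of the path in which the bonds change. For the carbon-oxygen bond, C6-O4 reaches half of its change at 62% of that stretch. Turning to the sequence of the two: the blind forecast that C6-O4 would change before C7-C5 along the path has the numbers leaning against it: they put C7-C5 ahead, though not by enough on every measure for a firm call. The forecast that the path would run in two stages does not hold: along the path the bonds change in one stage.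

The product end of the stretch remains, and the ring bonds are the ones to read there once more: at 99% of the stretch of the path in which the bonds change the electronic energy at B3LYP-D3(BJ)/def2-SVP in the gas phase is 23.8 kcal/mol below the complex of the two partners, with C7-C5 at 1.58 Å (bond order 0.94), C6-O4 at 1.43 Å (0.94).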